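`c1cn[n:2][cH:8]c1>>c1[cH+]c[c-:8][nH:2]n1` is the first reaction, and `C/N=[C:4](/[C:7]#[N:9])[NH2:5]>>C/N=[c:4]1/[n:9][c:7]1[NH2:5]` is the second reaction. Each drawing has its start on the left of the arrow and its end on the right, and the labels mark the atoms whose bonds change.

The first reaction starts from a ring of six atoms in which two nitrogens stand side by side. All the other ring atoms are carbons, and each of these carbons bears one hydrogen. The two nitrogens bear none, and the ring carries no other group. One of the nitrogens is labelled N2, and its neighbour on the far side from the other nitrogen is the carbon C8. Walking on round the ring from C8, one passes carbons until the unlabelled nitrogen leads back to N2.

C8 bears the hydrogen H8, and H8 is the atom that moves, from C8 to the nitrogen next door. C8-H8 breaks and N2-H8 forms. The ring of six atoms stays whole. What is new at the end is a hydrogen on N2 and a carbon, C8, that has given up its hydrogen. The end structure carries formal charges: a negative one on C8 and a positive one on the ring carbon two atoms along from C8, on the side away from N2. That positive carbon keeps its hydrogen.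

All barriers here stand at ωB97M-V/def2-TZVP on geometries from B3LYP-D3(BJ)/def2-SVP in the gas phase; each barrier is counted from the minimum at the reactant end of the path. A frequency calculation at B3LYP-D3(BJ)/def2-SVP gives the zero-point and thermal terms; the temperature is 298.15 K. The barrier of the first reaction, kind by kind, in kcal/mol: 84.1 (electronic energy), 79.9 (with zero-point energy), 80.1 (enthalpy), 79.1 (free energy, harmonic, 1 atm), 79.1 (free energy, low modes after Grimme, 1 M).

The second reaction starts from an open chain, with a ring nowhere in it. Its central carbon is C4, and three groups hang on it. One is a nitrogen joined by a double bond and carrying a methyl group. The second is an amino group, with N5 as its nitrogen. The third is a cyano group, joined through C7 and ending in N9, with a triple bond between those two atoms. The hydrogens of this molecule sit on the methyl group and on N5.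

Here heavy atoms move. The amino group goes from C4 to C7: C4-N5 breaks and N5-C7 forms. C4-N9 forms as well, and that new bond closes a ring of three atoms, made up of C4, C7 and N9. Two bonds form and one breaks. C7 and N9 stay joined, now by a ring bond in place of the triple bond, and C4 and C7 stay joined too. The methyl-bearing nitrogen stays on C4, outside the ring, still by its double bond. What is new at the end is the ring itself and an amino group on C7.

The second reaction's barrier in kcal/mol: electronic energy 84.5; with zero-point energy 81.6; enthalpy 81.7; free energy (harmonic, 1 atm) 81.3; free energy (low modes after Grimme, 1 M) 81.4. Moving the standard state from 1 atm to 1 M leaves both free-energy barriers as they are: in each reaction one species goes in and one saddle point comes out. Apart from the standard state, the last step moves the first reaction's barrier by 0.0 and the second's by +0.1 kcal/mol: the low modes' treatment after Grimme.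

Both drawings show a rearrangement: every atom at the start is there at the end. Beyond that the two part ways in much. The first reaction starts from a ring and the second reaction from a chain. In the first reaction the atom that travels is a hydrogen, across one ring bond; in the second reaction it is the nitrogen of an amino group, which takes its hydrogens along. The end of the first reaction is drawn with formal charges, and the end of the second reaction is drawn free of them. Nitrogen takes part in both: it receives the hydrogen in the first reaction, and in the second reaction it is both the travelling group and a member of the new ring. The first reaction keeps its ring of six atoms, and the second reaction ends with a ring of three atoms.

Side by side, in the first reaction a hydrogen is among the atoms whose bonds form or break, in the second reaction none is; both start from one molecule and end as one; the two are paired because their electronic barriers lie within 5.0 kcal/mol, their heavy atoms within three, they share no molecule and are not of one class.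

In electronic energy the two barriers lie within 1.0 kcal/mol of each other; in free energy (low modes after Grimme, 1 M) the second reaction's is the higher by 2.3 kcal/mol. Step by step, the first reaction's barrier less the second's changes by -1.3 with zero-point energy, by +0.1 on the way to enthalpy, by -0.6 on the way to free energy and by -0.1 kcal/mol in the last step: together -1.9 kcal/mol, from -0.4 kcal/mol in electronic energy to -2.3 kcal/mol in free energy (low modes after Grimme, 1 M); a plus raises the first reaction's barrier against the second's. No other step moves the gap as far as zero-point energy does; among pairs of this kind (a hydrogen at the changing bonds in one reaction alone; both from one molecule to one) chosen as this one is, computed alike, in which one step leads at all, it is that step in 74 of every 100. Adding zero-point energy moves the first reaction's barrier by -4.2 and the second reaction's by -2.9 kcal/mol: the first reaction's step is the lower.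

C8-H8, which breaks, sits on the ring carbon right beside N2, at the place where the carbons of the ring meet the two nitrogens.

Counted off the drawings, the first reaction has four bonds to hydrogen at its start and the second five. Above 2,500 cm-1 the first reaction has four modes in the reactant and three at the saddle point, the second five and five; in both the first count equals the number of bonds to hydrogen atoms; the first reaction has one such mode fewer at its saddle point and one bond to hydrogen that breaks, C8-H8; the second reaction has none fewer and none that breaks. The first reaction's zero-point step has -4.6 from the modes above 2,500 cm-1 and +0.4 kcal/mol from all other modes together, the second's -0.1 and -2.8 kcal/mol: the part of the modes above 2,500 cm-1 is the lower in the first reaction. As in 79 of 100 pairs of this kind, the reaction with a hydrogen among the atoms whose bonds form or break has the lower zero-point step; this share is counted over all pairs of the kind, and asks only which zero-point step is the lower. Stretches of bonds to hydrogen make up the modes above 2,500 cm-1; the first reaction's saddle point has one such stretch fewer than the reactant, that of the bond to hydrogen that breaks, and that stretch's zero-point energy comes off the barrier; the modes above 2,500 cm-1 put 4.5 kcal/mol between the two zero-point steps, and all other modes together close 3.2 kcal/mol of that gap again.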